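The bonds that have to be made and broken all lie between the named atoms of this reaction: `[H]/N=C(/C)N/[NH+:9]=[C-:8]/[H].C=[CH2:4]>>[H]/N=C(/C)N[NH:9][CH2:8][CH:4]=C`. Steps of two public data sets, computed anew, with the same pattern of forming, breaking and order-changing bonds between the same elements make up its class.

The molecule on the left is an open chain. One carbon bears a methyl group and a nitrogen double-bonded to it, and that nitrogen carries one hydrogen. The same carbon is joined to an unlabelled nitrogen, which carries one hydrogen and leads on to N9. N9 also carries one hydrogen, has a formal positive charge and is double-bonded to C8. C8 is the end of the chain: it has a formal negative charge, and its only substituent beyond N9 is one hydrogen.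

The partner is ethene, `C=[CH2:4]`. Of its two carbons only C4 is labelled, and of the two hydrogens on C4 the one that moves is named H4. The other carbon is a methylene end, and no bond at it changes.

Two bonds form and one breaks. C8-H4 forms, C8-C4 forms, and C4-H4 breaks, so H4 passes from C4 to C8, and C4 becomes attached to C8. C8-N9 drops to a single bond. At the saddle point, three of the four named atoms form a ring, and a bond that changes lies outside it.

What is new in the product, `[H]/N=C(/C)N[NH:9][CH2:8][CH:4]=C`, is an allyl group on N9. C8 now bears two hydrogens, N9 and C4; C4 bears one hydrogen and keeps its double bond to the methylene end; N9 is neutral and keeps its hydrogen.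

Barriers from the separated molecules, in electronic energy, in the gas phase, on geometries optimised at B3LYP-D3(BJ)/def2-SVP. The barrier of this step: 27.6 kcal/mol at M06-2X/def2-TZVP; 28.0 kcal/mol at ωB97M-V/def2-TZVP; the move, +0.4 kcal/mol. Its class, 48 steps computed alike, has a median of +1.0 kcal/mol for that change, with eight of ten from +0.1 kcal/mol to +1.9 kcal/mol: this step lies inside that span. In eight of ten or more of these steps the class's median, added to the barrier at M06-2X/def2-TZVP, gave the barrier at ωB97M-V/def2-TZVP to within 0.9 kcal/mol: on a next step of the class computed alike allow for that much. For this step the sum is 28.6 kcal/mol and the barrier at ωB97M-V/def2-TZVP 28.0 kcal/mol: 0.6 kcal/mol apart, within the allowance; without the median added the miss is 0.4 kcal/mol; this step is itself among the 48 steps counted.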